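Consider the rearrangement `C[C:8](O)([CH:4]=O)/[C:9](C)=[N:6]/N>>C/[C:8](O)=[C:9](/C)[N:6](N)[CH:4]=O`, in which a formyl group changes its place within one molecule. How high is the barrier of this step, and what is its reaction energy? What follows is electronic energy at B3LYP-D3/TZVP in the gas phase wherever nothing else is named, with each barrier counted from the reactant as the data set optimised it on its own. The energies are the RGD1 data set's own, at B3LYP-D3/TZVP; the set assigned the saddle point to this reaction with a trained classifier and reports no path followed from it at a DFT level; bond orders and charges are ours, at B3LYP-D3(BJ)/def2-SVP on the data set's geometries. The data set lists this step in the opposite direction: the side told here as the reactant is the one that it lists as the product, and the barrier told here is counted from the data set's own energies of the saddle point and of that side.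

The solution begins with the drawn structures. In the reactant, C8 is a carbon with four substituents: a methyl group, a hydroxyl group, the formyl carbon C4 and the hydrazone carbon C9. C9 carries a methyl group of its own and is doubly bonded to N6, which in turn bears an amino group. In the product, C4 is attached to N6, so that the formyl group has become part of a formamide unit, and C8 and C9 are joined by a double bond that carries the hydroxyl group at one side and the substituted nitrogen at the other.

Setting the two pictures side by side gives the list of changes. C8-C4 breaks. N6-C4 forms. N6-C9 drops to a single bond. C9-C8 rises to a double bond. No hydrogen changes its place, and the carbonyl oxygen of the formyl group stays on C4 in both pictures. The atoms involved are C4, C8, C9 and N6, and they close a ring of four at the transition state, with C4 held between the carbon that gives it up and the nitrogen that receives it.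

Several questions are open at this point. How is C4 held at the saddle point, and at what distances? For the geometry, the calculation gives lengths of 2.00 Å for C8-C4 and 1.83 Å for N6-C4 at the transition state. For everything that concerns bonding, the bond orders are of Wiberg's kind, in the IAO basis and the charges are IAO charges, at B3LYP-D3(BJ)/def2-SVP on the data set's geometries. The bonding of the formyl carbon appears as a C8-C4 bond order of 0.40 at the transition state and an N6-C4 bond order of 0.49. On the share of change that each of them shows: C8-C4 has made 58% of its change in bond order, and N6-C4 has made 39% of its change in bond order. As a mean, the two forming and breaking bonds have made 48% of their change in bond order on average, and the saddle point is central.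

What has become of the two bonds of the backbone that exchange their double-bond character? For these the calculation gives an N6-C9 bond order of 1.24 at the transition state and a C9-C8 bond order of 1.20.

Does the shifting group carry charge between its two partners? The calculation finds C4 with a charge of 0.23 e, N6 with a charge of -0.25 e and C8 with a charge of 0.14 e.

How high, then, does a four-membered arrangement of this kind lie? The calculation gives a barrier of 54.4 kcal/mol in electronic energy at B3LYP-D3/TZVP in the gas phase (above the reactant as the data set optimised it on its own). How do the two sides compare, one with a carbon-nitrogen double bond and an aldehyde, the other with a carbon-carbon double bond and a formamide unit? The calculation arrives at a reaction energy in electronic energy at B3LYP-D3/TZVP in the gas phase (between the molecules of the two sides, each as the data set optimised it on its own) that comes to -4.7 kcal/mol. For the way back, the calculation gives a 59.1 kcal/mol reverse barrier in electronic energy at B3LYP-D3/TZVP in the gas phase (above the product as the data set optimised it on its own).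

The answer: a barrier of 54.4 kcal/mol in electronic energy at B3LYP-D3/TZVP in the gas phase (above the reactant as the data set optimised it on its own); a reaction energy of -4.7 kcal/mol in electronic energy at B3LYP-D3/TZVP in the gas phase (between the molecules of the two sides, each as the data set optimised it on its own).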